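What sits on the reacting atoms of `CCC/[CH:8]=[CH:9]/[CH2:7][O:5][C:1](OC)=[CH2:3]`? C1 carries two oxygens, a methoxy group and O5, and its double bond runs to the bare methylene C3. O5 leads to the methylene C7, C7 leads to C9, and C9 is joined by a trans double bond to C8. C8 bears a hydrogen and the propyl group. C3 and C8 are thus the two ends of a chain of six atoms: C3, C1, O5, C7, C9, C8.

Which bonds change? The whole reaction is `CCC/[CH:8]=[CH:9]/[CH2:7][O:5][C:1](OC)=[CH2:3]>>CCC[C@H:8]([CH2:3][C:1](OC)=[O:5])[CH:9]=[CH2:7]`. C3-C8 forms and O5-C7 breaks. C1-O5 rises to a double bond and C7-C9 rises to a double bond, while C3-C1 drops to a single bond and C9-C8 drops to a single bond. The ester group of `[CH2:7]=[CH:9][C@H:8](CCC)[CH2:3][C:1](=[O:5])OC` appears at C1, a new vinyl group stands on C8 beside the propyl group, and C8 becomes a stereocentre.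

Where, then, is the fork? Both paths make and break these same bonds and lead to this same product. The reacting atoms form a ring of six atoms at the transition state, and the two paths differ by name: one goes through a chair, the other through a boat.

From the structures alone, what should separate chair and boat? The forecaster pictured the two fragments staggered in the chair, and it expected them to eclipse in the boat. The forecaster argued that the methoxy group on C1 would be pushed outward in either shape. To the forecaster the propyl group on C8 was the decisive one. It should sit equatorially in the chair, and it should lean toward the vinyl fragment in the boat. The forecaster reasoned that no ring or tether would force a boat here. The forecaster expected that the chair path would have the lower barrier, by the amount it judged usual for an open chain, with the propyl group adding to that gap.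

Barriers are counted from the reactant at its lowest located minimum; unless something else is named they are given in electronic energy, in the gas phase, at ωB97M-V/def2-TZVP//B3LYP-D3(BJ)/def2-SVP. On the ranking of the two paths, the blind forecast that the chair path would have the lower barrier holds: the barrier in electronic energy above the reactant at its lowest located minimum at ωB97M-V/def2-TZVP//B3LYP-D3(BJ)/def2-SVP in the gas phase on the boat path, 26.6 kcal/mol, is higher than that on the chair path, 24.1 kcal/mol. The blind forecast of 5.0 kcal/mol for the gap by which the chair path would lie below the other, both barriers taken in electronic energy above the reactant at its lowest located minimum at ωB97M-V/def2-TZVP//B3LYP-D3(BJ)/def2-SVP in the gas phase, came out 2.5 kcal/mol too large.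

In the calculation, the chair path is favoured over the boat path, of the paths computed, and the barrier in electronic energy above the reactant at its lowest located minimum at ωB97M-V/def2-TZVP//B3LYP-D3(BJ)/def2-SVP in the gas phase of the boat path lies 2.5 kcal/mol above that of the chair path.

How far have the bonds come at the two transition states? Bond orders are Wiberg bond orders in the IAO basis, at B3LYP-D3(BJ)/def2-SVP. The transition state is early in both paths. O5-C7 is further along than C3-C8 at the chair transition state, and at the boat transition state, C3-C8 is less advanced than O5-C7. Set side by side, the two paths are about the same in the mean share of their change in bond order that the two forming and breaking bonds have made, the share of its change in bond order that C3-C8 has made and the share of its change in bond order that O5-C7 has made, all at the transition state.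

And the synchronicity of the two saddle points? The synchronicity at the chair transition state, 0.69, is larger than that at the boat transition state, 0.62.

What of the product side? The reaction energy in electronic energy between the separate, relaxed molecules of the two sides at ωB97M-V/def2-TZVP//B3LYP-D3(BJ)/def2-SVP in the gas phase on the chair path, -35.4 kcal/mol, and that on the boat path, -35.6 kcal/mol, are about the same.

The geometries themselves come with a second pair of barriers: the barrier in electronic energy above the reactant at its lowest located minimum at B3LYP-D3(BJ)/def2-SVP in the gas phase on the chair path, 19.7 kcal/mol, is lower than that on the boat path, 21.5 kcal/mol.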